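Notes to self, starting from the drawings. In `Br[c:6]1o[cH:9][cH:4][cH:1]1` the bromine sits on C6 and the ring oxygen joins C6 to C9. C9 carries a hydrogen, and C1 and C4 complete the five-membered ring. In `O=C(C(F)(F)F)[CH:3]=[CH2:2]` C3 carries the carbonyl with its trifluoromethyl group, and C2 is the methylene end.

The ring ends are C6 and C9, the alkene carbons are C2 and C3, and there are two ways to pair them. On the ortho paths C6-C3 and C9-C2 form, as in `Br[c:6]1o[cH:9][cH:4][cH:1]1.O=C(C(F)(F)F)[CH:3]=[CH2:2]>>O=C(C(F)(F)F)[C@H:3]1[C@:6]2(Br)O[C@@H:9]([CH:4]=[CH:1]2)[CH2:2]1`. On the meta paths C6-C2 and C9-C3 form, as in `Br[c:6]1o[cH:9][cH:4][cH:1]1.O=C(C(F)(F)F)[CH:3]=[CH2:2]>>O=C(C(F)(F)F)[C@H:3]1[C@H:9]2O[C@:6](Br)([CH:1]=[CH:4]2)[CH2:2]1`. Either way C1-C4 rises to a double bond, while C6-C1, C4-C9 and C2-C3 drop to single bonds. Each pairing comes as an endo and an exo path, so the four names are endo ortho, exo meta, exo ortho and endo meta. In all four transition states the ketone's carbonyl group is s-cis to the C2-C3 double bond, and in each the reacting atoms form a ring of six atoms.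

The forecaster reasoned that the bromine on C6 would donate lone-pair density into the ring and enlarge the coefficient of the highest occupied orbital at C9. It reasoned that the ketone would pull density out of the alkene and leave the largest coefficient of the empty orbital on C2. The forecaster expected that the ortho paths would pair these two termini and lie below the meta paths. It thought that the carbonyl should gain overlap with the developing ring in the endo transition state. The forecaster expected that endo would lie below exo within each pairing by a smaller margin than the split between ortho and meta. The forecaster expected that the endo ortho path would be lowest, the exo ortho path next, then the endo meta path, and the exo meta path highest.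

The level is ωB97M-V/def2-TZVP//B3LYP-D3(BJ)/def2-SVP in the gas phase and the energies are given in electronic energy, unless something else is named; a barrier is counted from the separated molecules. The blind forecast that the barriers would rise in the order the endo ortho path, the exo ortho path, the endo meta path and the exo meta path does not hold: in rising order of the barrier in electronic energy above the separated molecules at ωB97M-V/def2-TZVP//B3LYP-D3(BJ)/def2-SVP in the gas phase: the endo ortho path, 12.1 kcal/mol, and the endo meta path, 12.9 kcal/mol, about the same; the exo meta path, 15.3 kcal/mol, and the exo ortho path, 15.7 kcal/mol, about the same.

Now the two endo paths side by side: the barrier in electronic energy above the separated molecules at ωB97M-V/def2-TZVP//B3LYP-D3(BJ)/def2-SVP in the gas phase of the endo meta path and that of the endo ortho path lie 0.8 kcal/mol apart, which counts as about the same. The endo ortho path and the endo meta path lie too close to name a winner. Same ortho pairing, other orientation: the barrier in electronic energy above the separated molecules at ωB97M-V/def2-TZVP//B3LYP-D3(BJ)/def2-SVP in the gas phase of the endo ortho path lies 3.6 kcal/mol below that of the exo ortho path. Across to the exo meta path, the barrier in electronic energy above the separated molecules at ωB97M-V/def2-TZVP//B3LYP-D3(BJ)/def2-SVP in the gas phase of the endo ortho path lies 3.2 kcal/mol below that of the exo meta path.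

On to the saddle points themselves. By bond order is meant the Wiberg bond order in the IAO basis, by charge the IAO charge, at B3LYP-D3(BJ)/def2-SVP. Take the endo ortho path: its saddle point shows C6-C3 at 2.77 Å and C9-C2 at 1.88 Å at the transition state of the endo ortho path. At the transition state of the endo ortho path, C9-C2 is further along than C6-C3, and the transition state of the endo ortho path is early.

The exo meta path pairs the atoms the other way and shows C6-C2 at 1.93 Å and C9-C3 at 2.47 Å at the transition state of the exo meta path. At the transition state of the exo meta path, C6-C2 is further along than C9-C3, and the transition state of the exo meta path is central.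

Back on the ortho pairing, the exo path has C6-C3 at 2.60 Å and C9-C2 at 1.88 Å at the transition state of the exo ortho path. C9-C2 is further along than C6-C3 at the transition state of the exo ortho path, and the transition state of the exo ortho path is central.

The endo meta path comes to C6-C2 at 1.90 Å and C9-C3 at 2.58 Å at the transition state of the endo meta path. At the transition state of the endo meta path, C6-C2 is further along than C9-C3, and the transition state of the endo meta path is early.

A second set of barriers comes with the geometries. That set holds a barrier of 5.8 kcal/mol in electronic energy above the separated molecules at B3LYP-D3(BJ)/def2-SVP in the gas phase on the endo ortho path. Beside it stands a barrier of 10.3 kcal/mol in electronic energy above the separated molecules at B3LYP-D3(BJ)/def2-SVP in the gas phase on the exo meta path. Then comes a barrier of 10.5 kcal/mol in electronic energy above the separated molecules at B3LYP-D3(BJ)/def2-SVP in the gas phase on the exo ortho path. The set closes with a barrier of 7.7 kcal/mol in electronic energy above the separated molecules at B3LYP-D3(BJ)/def2-SVP in the gas phase on the endo meta path.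

What remains is the energy of the four products. In rising order of the reaction energy in electronic energy between the separate, relaxed molecules of the two sides at ωB97M-V/def2-TZVP//B3LYP-D3(BJ)/def2-SVP in the gas phase: the endo meta path, -17.4 kcal/mol, and the exo meta path, -16.7 kcal/mol, about the same; the endo ortho path, -15.5 kcal/mol, and the exo ortho path, -15.0 kcal/mol, about the same.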